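The forecaster could see the drawn structures of both reactants and of the product, the list of bonds that change, and the level and medium at which an answer was wanted. It could see no energy, no length and no bond order. The reaction on the page is `N#C[C:2]#[N+:3][O-:1].C/[CH:5]=[CH:6]\Cl>>C[C@@H:5]1[C:2](C#N)=[N:3][O:1][C@@H:6]1Cl`. Partner A is `N#C[C:2]#[N+:3][O-:1]`, which bears O1, C2 and N3, and partner B is `C/[CH:5]=[CH:6]\Cl`, which bears C5 and C6. In partner A a cyano group stands on C2, and the chain runs from C2 through N3, which bears a formal positive charge, to O1, which bears a formal negative charge. In partner B a methyl group stands on C5 and a chlorine atom on C6, both on the same side of the double bond. The product `C[C@@H:5]1[C:2](C#N)=[N:3][O:1][C@@H:6]1Cl` holds a ring of five atoms as drawn. C2-C5 forms and O1-C6 forms. C2-N3 drops to a double bond, and C5-C6 drops to a single bond.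

From these structures the forecaster reasoned that the cyano group would draw electron density out of partner A and make C2 an electrophilic end. It thought that the chlorine lone pairs and the methyl group should both push density toward C5, though it was probably mistaken about the methyl group, which stands on C5 and tends to push pi density toward C6. The forecaster argued that the contact of C2 with C5 would carry the greater part of the charge-transfer stabilisation, so that this contact should be the closer of the two at the transition state. The contact of O1 with the chlorine-bearing C6 was expected to stay the longer one. For the barrier, the forecaster assumed a low enthalpic cost, and it reasoned that bringing two molecules into one would add an entropic charge in free energy. It judged that the pairing of an electron-poor dipole with a mildly donating alkene should keep the value down, while the neighbouring methyl and chlorine groups would add a small penalty. On the look of the saddle point, the forecaster pictured two new bonds still long beside pi systems already bent out of shape, and it concluded that the transition state would be central.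

The geometry comes before any energy. At the saddle point the reacting atoms form a ring of five atoms, and the path runs in one stage. On the carbon-carbon side the optimised structure has C2-C5 measuring 2.19 Å at the transition state, to be set against C2-C5 measuring 1.52 Å at the product end of the path. The blind forecast of 2.12 Å for C2-C5 at the transition state was 0.07 Å too short, which counts as a hit. On the oxygen side the same structure shows O1-C6 measuring 2.43 Å, and the path ends with O1-C6 measuring 1.42 Å at the product end of the path. For this second contact, the blind forecast of 2.45 Å for O1-C6 at the transition state was 0.02 Å too long, which counts as a hit.

Lengths do not say how much bonding is in place, and for that a definition is needed: by bond order is meant the Wiberg bond order in the IAO basis, by charge the IAO charge, at B3LYP-D3(BJ)/def2-SVP. The two new contacts carry a C2-C5 bond order of 0.30 at the transition state and an O1-C6 bond order of 0.19. Within the old pi systems the calculation finds a C2-N3 bond order of 1.96, a C5-C6 bond order of 1.59 and an N3-O1 bond order of 1.48. Set on the scale from reactant to product, C2-C5 has made 31% of its change in bond order, and O1-C6 has made 20% of its change in bond order. On average the two forming bonds stand at 25% of their change in bond order. Position along the path: the blind forecast that the transition state would be central does not hold: this is an early transition state.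

What remains is the height of the saddle point, and an energy needs its convention: what follows is free energy (harmonic, 1 M) at ωB97M-V/def2-TZVP on geometries from B3LYP-D3(BJ)/def2-SVP in the gas phase wherever nothing else is named, with each barrier counted from the separated molecules. The cost can be taken apart in electronic energy, where the 20.7 kcal/mol of electronic energy to distort partner A, the 5.4 kcal/mol of electronic energy to distort partner B and the electronic interaction energy of -15.0 kcal/mol between them add up to the barrier of 11.1 kcal/mol in electronic energy above the separated molecules at B3LYP-D3(BJ)/def2-SVP in the gas phase. The orbital energies of the two partners show in which direction electrons can move, since the gap from the HOMO of partner A to the LUMO of partner B at B3LYP-D3(BJ)/def2-SVP, 8.5 eV, is larger than the gap from the HOMO of partner B to the LUMO of partner A at B3LYP-D3(BJ)/def2-SVP, 4.5 eV. In the charges, partner A has taken up 0.12 e of charge at the transition state. Beyond the saddle point lies the ring product, with a -38.7 kcal/mol reaction energy in free energy (harmonic, 1 M) between the separate, relaxed molecules of the two sides at ωB97M-V/def2-TZVP//B3LYP-D3(BJ)/def2-SVP in the gas phase. The height of the saddle point depends on the functional that evaluates it. One functional yields a barrier in free energy (harmonic, 1 M) above the separated molecules at B3LYP-D3(BJ)/def2-SVP in the gas phase that comes to 20.4 kcal/mol. Another yields a barrier in free energy (harmonic, 1 M) above the separated molecules at M06-2X/def2-TZVP//B3LYP-D3(BJ)/def2-SVP in the gas phase that comes to 27.1 kcal/mol. The value that the question asked for is a barrier in free energy (harmonic, 1 M) above the separated molecules at ωB97M-V/def2-TZVP//B3LYP-D3(BJ)/def2-SVP in the gas phase that comes to 24.1 kcal/mol. The blind forecast of 23.0 kcal/mol for the barrier in free energy (harmonic, 1 M) above the separated molecules at ωB97M-V/def2-TZVP//B3LYP-D3(BJ)/def2-SVP in the gas phase was 1.1 kcal/mol too low, which counts as a hit.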